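Take the reaction as drawn: `F[C:2][Cl:5].C[SiH:1](C)c1ccc(C#N)cc1>>C[Si:1](C)(c1ccc(C#N)cc1)[C@H:2](F)[Cl:5]`. Which groups sit on the reacting atoms? C2 is the carbene carbon of `F[C:2][Cl:5]`, and it carries a fluorine and the chlorine Cl5. Si1 belongs to the other molecule, `C[SiH:1](C)c1ccc(C#N)cc1`, where it bears two methyl groups, an aryl ring and the hydrogen H1. What is on that ring? A cyano group, para to Si1. The step drawn here, read from left to right, is an insertion of a singlet carbene into the Si-H bond of a hydrosilane. What do you find on the product side? One molecule, `C[Si:1](C)(c1ccc(C#N)cc1)[C@H:2](F)[Cl:5]`, a silane with a chlorofluoromethyl group on Si1. Which bonds are new there? C2-Si1 forms, joining the carbene carbon to silicon. C2-H1 forms as well, and it puts the hydrogen on that same carbon. Which bond is gone? Si1-H1 breaks. You will see no formal charge on any atom, on either side. Now look at C2 once more. On the left, you count two bonds at this carbon and no hydrogen. On the right, you count four bonds, to four different atoms. Is C2 then a stereocentre? Yes, and the product is drawn with one defined configuration there. Everything here is at B3LYP-D3(BJ)/def2-SVP in the gas phase, the geometries and harmonic frequencies too; in this class two molecules become one; each reaction energy is the difference between the separate, relaxed molecules of the two sides: what the product side has, less what the reactant side has; each species counts as an ideal gas at 1 atm, 298.15 K; what is called the entropy term is minus the temperature times the change of entropy: plus where entropy is lost, minus where it is gained. The electronic reaction energy of this step, -75.3 kcal/mol, becomes -57.8 kcal/mol in free energy: the correction amounts to +17.5 kcal/mol. +13.2 kcal/mol is the entropy term by itself: two freely moving molecules have become one, which trades translation and rotation for vibration; the remaining +4.3 kcal/mol of the correction comes from zero-point energy and thermal enthalpy. Class aside, over 30,148 computed steps in which two molecules become one, none larger than 28 non-hydrogen atoms, the middle one of the corrections is +18.1 kcal/mol; four in five stay between +16.0 kcal/mol and +19.8 kcal/mol; so the rule by the count of molecules reads, for a step of no known class: its electronic reaction energy plus 18.1 kcal/mol, with 2.1 kcal/mol as the margin. That count is mostly of cycloadditions, though, and a whole class of any kind can lie outside its margin, often at about 15 kcal/mol. For the 41 steps counted in this class alone the correction has a median of +16.6 kcal/mol and spans +15.4 kcal/mol to +18.3 kcal/mol in four cases of five; this step lies inside that range. For a further step of the class: add 16.6 kcal/mol to its electronic reaction energy to obtain the one in free energy; margin 1.7 kcal/mol, and at least four in five of the counted corrections lie that near the median; it is the correction's spread that the margin measures: how accurate the reaction energy is at this level is another matter. For this step the count of molecules alone leads to -57.2 kcal/mol, the calculation to -57.8 kcal/mol: a gap of 0.6 kcal/mol, inside the count's margin of 2.1 kcal/mol. By the class's rule the estimate is -75.3 kcal/mol plus 16.6 kcal/mol, or -58.7 kcal/mol: a gap of 0.9 kcal/mol to the computed -57.8 kcal/mol, inside that rule's margin of 1.7 kcal/mol; of the two the rule by the count of molecules lands nearer.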